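Read the groups off the drawing: `C[C:7](=[O:2])[N-:3][N+:8]#[C:9]c1ccncc1>>C[c:7]1[o:2][c:9](-c2ccncc2)[n:8][n:3]1`. The step drawn here, read from left to right, is a ring closure of an N-acyl nitrile imine to a 1,3,4-oxadiazole. C7 bears a methyl group, carries O2 as a carbonyl oxygen, and is joined to N3. N3 has two neighbours, C7 and N8, and it carries the formal negative charge. N8 carries the formal positive charge and is triply bonded to C9. C9 has one further neighbour, a carbon of a pyridine ring, and that carbon stands opposite the ring nitrogen. No bond of the pyridine ring or of the methyl group changes as drawn. The chain of reacting atoms runs O2, C7, N3, N8, C9, and its two ends, O2 and C9, are unbonded in the reactant. One new bond links those ends: C9-O2 forms, so a ring closes. No bond breaks as drawn. Three bonds change their order, read with the new ring written in alternating single and double bonds. C7-O2 drops to a single bond. N3-C7 rises to a double bond. C9-N8 drops from a triple to a double bond. The product `C[c:7]1[n:3][n:8][c:9](-c2ccncc2)[o:2]1` is a five-membered ring of one oxygen, two adjacent nitrogens and two carbons, with no formal charges left on it; outside the ring, C7 now bears the methyl group and C9 the pyridine ring. Counted from the reactant at its lowest located minimum: electronic energies, gas phase, geometries from B3LYP-D3(BJ)/def2-SVP throughout. The barrier of this step: 6.0 kcal/mol at B3LYP-D3(BJ)/def2-SVP; 4.4 kcal/mol at ωB97M-V/def2-TZVP; the move, -1.6 kcal/mol. Over 97 steps of the class, computed alike, that change has a median of -1.6 kcal/mol; its middle eight tenths run from -2.3 kcal/mol to -1.4 kcal/mol: this step lies inside that span. For a next step of this class computed alike: add the class's median to the barrier at B3LYP-D3(BJ)/def2-SVP and allow for 0.7 kcal/mol: in eight of ten or more of these steps the sum lay that near the barrier at ωB97M-V/def2-TZVP. For this step the sum is 4.4 kcal/mol and the barrier at ωB97M-V/def2-TZVP 4.4 kcal/mol: 0.0 kcal/mol apart, within the allowance; with nothing added the two barriers lie 1.6 kcal/mol apart; this step is one of the 97 steps counted.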